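`CSc1ccc([N:4]=[N+:6]=[N-:2])cc1.N#C[C:8](C#N)=[CH2:7]`

Five atoms form the ring in which the bonds change at the transition state: N4, N6 and N2 of the azide, C7 and C8 of the alkene. The reaction as drawn is `CSc1ccc([N:4]=[N+:6]=[N-:2])cc1.N#C[C:8](C#N)=[CH2:7]>>CSc1ccc([N:4]2[N:6]=[N:2][CH2:7][C:8]2(C#N)C#N)cc1`. As drawn, from left to right, this step is a 1,3-dipolar cycloaddition of an azide to an alkene. The azide `CSc1ccc([N:4]=[N+:6]=[N-:2])cc1` is a chain of three nitrogen atoms, N4, N6 and N2, with N4 bound to a benzene ring that carries, in the para position, a sulfur atom with a methyl group. The alkene `[CH2:7]=[C:8](C#N)C#N` has a methylene end at C7 and two cyano groups on C8. The drawn product `CSc1ccc([N:4]2[N:6]=[N:2][CH2:7][C:8]2(C#N)C#N)cc1` holds a five-membered ring. In that ring N4 carries the benzene ring, C8 carries both cyano groups, C7 carries two hydrogen atoms, and N6 and N2 are joined by a double bond. Two new bonds close it, N4-C8 and N2-C7. N4-N6 drops to a single bond, and C8-C7 drops to a single bond. Each end of the azide chain meets one carbon of the alkene: N4 meets C8, which holds the cyano groups, and N2 meets the methylene carbon C7.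

Unless something else is named, an energy here is an electronic energy at B3LYP-D3(BJ)/def2-SVP in the gas phase, and a barrier is counted from the complex of the two partners. By bond order is meant the Wiberg bond order in the IAO basis, by charge the IAO charge. The atom pairs to watch on the way are N2 with C7 and N4 with C8. At 25% of the stretch of the path in which the bonds change the electronic energy at B3LYP-D3(BJ)/def2-SVP in the gas phase is 13.0 kcal/mol above the complex of the two partners, with N4-C8 at 2.48 Å (bond order 0.11), N2-C7 at 2.13 Å (0.26). Where does the transition state lie? The transition state comes at 40% of the stretch of the path in which the bonds change. How high is the barrier at that point? The calculation gives a barrier in electronic energy above the complex of the two partners at B3LYP-D3(BJ)/def2-SVP in the gas phase that comes to 16.2 kcal/mol. Right beside it stands a barrier in electronic energy above the complex of the two partners at ωB97M-V/def2-TZVP//B3LYP-D3(BJ)/def2-SVP in the gas phase that comes to 21.8 kcal/mol. How far have the bond changes come there? Judged by how far the bond changes have come at the transition state, 36% on average (under 40% early, over 60% late), the transition state is early; the per cent of the stretch says where it lies on the way, which is another measure. Which of the two new bonds has come further at that point? N2-C7 is further along than N4-C8 at the transition state. And do the two new bonds change together or one after the other? Along the path N4-C8 lags behind N2-C7. N2-C7 is half changed at 40% of the stretch of the path in which the bonds change, and N4-C8 is half changed at 71% of that stretch. The path has a single stage.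

The bonds to look at next are again N4-C8 and N2-C7. At 49% of the stretch of the path in which the bonds change the electronic energy at B3LYP-D3(BJ)/def2-SVP in the gas phase is 15.1 kcal/mol above the complex of the two partners, with N4-C8 at 2.30 Å (bond order 0.26), N2-C7 at 1.73 Å (0.68). At 49% of that stretch the path is not yet at its end: the energy there lies 24.4 kcal/mol above the minimum at the product end of the path. For the whole step, the calculation finds a reaction energy in electronic energy between the minima at the two ends of the path at B3LYP-D3(BJ)/def2-SVP in the gas phase that comes to -9.3 kcal/mol.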